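Let us start at the reactant end of the path, with the two molecules as drawn: `C/[N+:1]([CH2-:2])=[CH:3]\[C:4](C)=O.FC(F)(F)C[C:6]#[CH:5]>>C[N:1]1[CH2:2][CH:5]=[C:6](CC(F)(F)F)[C@H:3]1[C:4](C)=O`. As drawn, from left to right, this step is a 1,3-dipolar cycloaddition of an azomethine ylide to an alkyne.

Take the left-hand molecule, `[CH2-:2]/[N+:1](C)=[CH:3]/[C:4](C)=O`, and read it atom by atom. You see N1 with a positive formal charge. It carries a methyl group, a single bond to C2 and a double bond to C3. What is C2? A methylene end with a negative formal charge. C3 holds one hydrogen and the acetyl group, whose carbonyl carbon is C4.

Now the right-hand molecule, `[CH:5]#[C:6]CC(F)(F)F`. What do you find there? A triple bond between C6 and C5. C5 is the terminal carbon with its hydrogen, and C6 carries a methylene group that leads on to the trifluoromethyl group.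

Which bonds must form? Compare the two sides of the drawing and you have it: two bonds form, C3-C6 and C2-C5. C6-C5 is drawn triple on the left and double on the right, and N1-C3 goes from double to single. The product, `C[C:4](=O)[C@@H:3]1[C:6](CC(F)(F)F)=[CH:5][CH2:2][N:1]1C`, holds a five-membered ring with one nitrogen in it. Walk round that ring and you pass N1, C2, C5, C6 and C3.

The drawing leaves open how high the path climbs and where its transition state stands. Two conventions, then. Unless something else is named, barriers are counted from the complex of the two partners and given in electronic energy, in the gas phase, at B3LYP-D3(BJ)/def2-SVP. By bond order is meant the Wiberg bond order in the IAO basis.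

Look at the pairs C3 and C6, and C2 and C5, in the calculation. Once 3% of the stretch of the path in which the bonds change lies behind, the electronic energy at B3LYP-D3(BJ)/def2-SVP in the gas phase has come to 6.5 kcal/mol above the complex of the two partners; C3-C6 measures 2.84 Å (bond order 0.05), C2-C5 measures 2.75 Å (0.06).

For C2-C5 and C3-C6, where along the stretch does the transition state lie? The transition state comes at 34% of the stretch of the path in which the bonds change. How high does it stand? The calculation gives a barrier of 10.6 kcal/mol above the complex of the two partners, in electronic energy at B3LYP-D3(BJ)/def2-SVP in the gas phase. Beside that stands a barrier of 10.8 kcal/mol above the complex of the two partners, in electronic energy at ωB97M-V/def2-TZVP//B3LYP-D3(BJ)/def2-SVP in the gas phase.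

How far have the two forming bonds changed there? The two forming bonds have made 24% of their change in bond order at the transition state, on average: by that measure (under 40% early, over 60% late) it is early; where it lies on the way, in per cent of the stretch, is another measure. Along the path the bonds change in one stage.

What do C3-C6 and C2-C5 show further on? Once 51% of the stretch of the path in which the bonds change lies behind, the electronic energy at B3LYP-D3(BJ)/def2-SVP in the gas phase has come to 6.1 kcal/mol above the complex of the two partners; C3-C6 measures 2.37 Å (bond order 0.37), C2-C5 measures 2.01 Å (0.58).

The path goes on beyond the point at 51% of that stretch: the energy there is still 62.3 kcal/mol above the minimum at the product end of the path. The step has a reaction energy that comes to -56.2 kcal/mol between the minima at the two ends of the path, in electronic energy at B3LYP-D3(BJ)/def2-SVP in the gas phase.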